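What is on the table is one drawing, `ClC(Cl)(Cl)[C:3]([O:4][C@H:1](C1CCC1)[CH:5]=[CH2:6])=[NH:7]>>ClC(Cl)(Cl)[C:3](=[O:4])[NH:7][CH2:6]/[CH:5]=[CH:1]\C1CCC1`, and what can anyone say from it alone? The forecaster thought at once of the balance of bonds: a carbon-oxygen single bond and an imine given up, a carbon-nitrogen single bond and a carbonyl gained. It reasoned that the amide should be considerably more stable, and it concluded that the step would be strongly exothermic.

Before any estimate, what does the drawing itself establish? C1 carries a hydrogen, the cyclobutyl ring, the oxygen O4 and the alkene carbon C5, and C5 is double-bonded to the terminal carbon C6. O4 is joined to C3, which also bears the trichloromethyl group and a double bond to N7, and N7 carries a hydrogen. On the right-hand side, N7-C6 forms and O4-C1 breaks. C3-O4 rises to a double bond and N7-C3 drops to a single bond, while C1-C5 rises to a double bond and C5-C6 drops to a single bond.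

The step drawn here, read from left to right, is a [3,3]-sigmatropic rearrangement of an allylic imidate to an amide (the Overman type).

What would the transition state look like, seen from these structures? The forecaster reasoned that O4 would gain negative character as its bond to C1 loosened. It expected cationic character on C1, and it expected the adjacent alkene and the alkyl substituent to stabilise that character. The forecaster expected this charge separation to lie on the breaking side, and it expected a loose and asymmetric transition state. O4-C1 should be well stretched there, and N7-C6 should still be long. The forecaster concluded that the transition state would be early, because the step should be exothermic and the forming bond should be far from complete. For the height, the forecaster assumed a thermal step with no catalyst. It reasoned that the trichloromethyl group and the secondary allylic centre would lower the barrier somewhat from that of a simple case.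

Each of those claims needs its own test, and the test needs a real saddle point. The optimised structure has a single imaginary frequency of 368i cm-1, and there the reacting atoms form a ring of six atoms, in the chair shape.

How far apart, then, are the two atoms of the new bond? For scale, the finished bond has an N7-C6 distance of 1.45 Å at the product end of the path. Then comes an N7-C6 distance of 2.25 Å at the transition state. The forecast of 2.20 Å for N7-C6 turned out 0.05 Å too short, which counts as a hit.

And the bond that has to break? Its starting point is an O4-C1 distance of 1.46 Å at the reactant end of the path. The saddle point stretches it to an O4-C1 distance of 2.01 Å at the transition state. The forecast of 2.10 Å for O4-C1 turned out 0.09 Å too long, which counts as a hit.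

Distances give the positions of atoms, yet the look of the transition state is a question about bonding, and that question needs a measure. Here by bond order is meant the Wiberg bond order in the IAO basis, by charge the IAO charge, at B3LYP-D3(BJ)/def2-SVP.

How far has each of the two bonds come? The forming bond shows an N7-C6 bond order of 0.27 at the transition state, and N7-C6 stands at 27% of its change in bond order. The breaking bond shows an O4-C1 bond order of 0.34, and O4-C1 stands at 60% of its change in bond order. Can one figure stand for both? The two forming and breaking bonds have made 44% of their change in bond order on average. The blind forecast that the transition state would be early does not hold: the saddle point is central.

Does that average hide a difference between the two? Compared directly, at the transition state, N7-C6 is less advanced than O4-C1. The calculation adds a synchronicity of 0.62 at the transition state. Is there a break in the path, then, a point where one event ends and another starts? Along the path the bonds change in one stage. And the motion across the saddle point, how is it shared? Of the stretching of the two forming and breaking bonds in the imaginary mode, N7-C6 makes up 54%.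

The other ring bonds deserve a look as well. Around C3 the structure has a C3-O4 bond order of 1.40 at the transition state and an N7-C3 bond order of 1.57. Along the carbon chain it has a C1-C5 bond order of 1.34 and a C5-C6 bond order of 1.56.

That leaves the energies, and they need a stated convention: what follows is electronic energy at ωB97M-V/def2-TZVP on geometries from B3LYP-D3(BJ)/def2-SVP in the gas phase, with each barrier counted from the reactant at its lowest located minimum, wherever nothing else is named. What separates the two ends of the step? From end to end the calculation has a reaction energy that comes to -13.8 kcal/mol in electronic energy between the reactant and the product, each at its lowest located minimum at ωB97M-V/def2-TZVP//B3LYP-D3(BJ)/def2-SVP in the gas phase. And how high is the pass between them? The answer is a 36.5 kcal/mol barrier in electronic energy above the reactant at its lowest located minimum at ωB97M-V/def2-TZVP//B3LYP-D3(BJ)/def2-SVP in the gas phase. The blind forecast of 27.0 kcal/mol for the barrier in electronic energy above the reactant at its lowest located minimum at ωB97M-V/def2-TZVP//B3LYP-D3(BJ)/def2-SVP in the gas phase turned out 9.5 kcal/mol too low.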